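A: On seeing the structures, the forecaster thought of a hydrogen shift between two neighbouring ring carbons. The reactant is `O[c:1]1[cH:4]c[n:8][nH:9]1`, a five-membered ring with two adjacent nitrogens and a hydroxyl group on C1. H4 starts on C4, the carbon next door.

B: And where does it end?

A: On C1, beside the hydroxyl group. C4-H4 breaks and C1-H4 forms. As drawn, the product `O[C@@H:1]1[C+:4]=C[N-:8][NH:9]1` has four substituents on C1, a formal positive charge on C4 and a formal negative charge on N8.

B: So H4, C1 and C4 make up the reacting ring.

A: Yes, a ring of three atoms. The forecaster pictured H4 bridging the two carbons at the saddle point.

B: What did the forecaster make of the energetics?

A: The forecaster reasoned that the ring would give up its delocalization as C1 becomes saturated. It reasoned that separating charge without any surrounding medium should cost further energy. The hydroxyl group and the ring nitrogens were expected to soften this only slightly. The forecaster concluded that the product should lie high above the reactant, and that the barrier should exceed what hydride shifts in ordinary carbocations need.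

B: And the position of the saddle point along the way?

A: The forecaster argued that the transition state should look like the product, since the product was expected to be so high. H4 should then be bound more strongly to C1 than to C4. The forecaster expected both partial bonds to be stretched beyond a normal bond from carbon to hydrogen, and it expected the breaking one to be the longer of the two.

B: Good. What does the geometry look like once the saddle point is located?

A: The calculation gives lengths of 1.17 Å for C1-H4 and 1.66 Å for C4-H4 at the transition state. For reference it gives C4-H4 measuring 1.09 Å at the reactant end of the path, and on the other side C1-H4 measuring 1.12 Å at the product end of the path.

B: Lengths are one gauge. What about the bond orders?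

A: A word on definitions: the charges are IAO charges and the bond orders are of Wiberg's kind, in the IAO basis, at B3LYP-D3(BJ)/def2-SVP. With that, the calculation finds a bond order of 0.69 for C1-H4 at the transition state and a bond order of 0.18 for C4-H4.

B: How far along is that, as a share of the whole change?

A: By the calculation, on average the two forming and breaking bonds stand at 83% of their change in bond order. As for the two bonds against each other, C4-H4 and C1-H4 are about equally far along at the transition state, and the calculation gives a synchronicity of 0.98 at the transition state.

B: Does the path pause anywhere?

A: According to the calculation, the path runs in one stage. The saddle point has a single imaginary frequency of 503i cm-1.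

B: Which stretch carries that mode?

A: In the calculated mode, of the stretching of the two forming and breaking bonds in the imaginary mode, C4-H4 makes up 94%.

B: Does H4 travel with much charge?

A: The calculation puts H4 with a charge of 0.14 e at the reactant end of the path and H4 with a charge of 0.21 e at the transition state. The carbon it leaves appears as C4 with a charge of -0.32 e.

B: Now the energies. What is the convention?

A: Here, unless something else is named, an energy here is an electronic energy at ωB97M-V/def2-TZVP on geometries from B3LYP-D3(BJ)/def2-SVP in the gas phase, and a barrier is counted from the minimum at the reactant end of the path. The calculation gives a barrier of 80.6 kcal/mol in electronic energy above the minimum at the reactant end of the path at ωB97M-V/def2-TZVP//B3LYP-D3(BJ)/def2-SVP in the gas phase.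

B: And the product end?

A: The calculation gives a reaction energy of 79.6 kcal/mol in electronic energy between the minima at the two ends of the path at ωB97M-V/def2-TZVP//B3LYP-D3(BJ)/def2-SVP in the gas phase.

B: Then let us take the guesses one at a time. The height?

A: On the height, the blind forecast of 78.0 kcal/mol for the barrier in electronic energy above the minimum at the reactant end of the path at ωB97M-V/def2-TZVP//B3LYP-D3(BJ)/def2-SVP in the gas phase came out 2.6 kcal/mol too low.

B: The position of the saddle point?

A: On that item, the blind forecast that the transition state would be late holds: this is a late transition state.

B: The forming bond?

A: For the new bond, the blind forecast of 1.28 Å for C1-H4 at the transition state came out 0.11 Å too long, which counts as a hit.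

B: And the breaking bond?

A: For the old one, the forecast of 1.38 Å for C4-H4 came out 0.28 Å too short.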